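The ring of atoms in which the bonds change belongs to the saddle point of this step, and the reaction as drawn is `C=[C:3](/[N:8]=[CH:6]\C)[CH:1]=O>>C=[C:3]=[N:8][CH:6](C)[CH:1]=O`. A class here gathers steps in which the same bonds change; in this step a carbon-carbon bond forms, a carbon-carbon bond breaks, a carbon-nitrogen single bond becomes a double bond and a carbon-nitrogen double bond becomes a single bond; its fellow members are steps that start from one molecule, from two public data sets, recomputed here. Of a structure only the changing bonds, and which of them have an atom in common, decide on membership; 10 non-hydrogen atoms is the largest member's size.

Which atoms make up that ring? At the saddle point the reacting atoms form a ring of four atoms: C1, C3, N8 and C6. C3 is bonded to C1 and to N8, N8 is bonded to C6, and the bond C1-C6 that forms closes the ring.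

What is the starting molecule? It is an open-chain imine whose nitrogen, N8, stands on a vinyl carbon. C3 carries a methylene end through a double bond, the formyl carbon C1, and N8. N8 is joined to C3 by a single bond and to C6 by a double bond, and bears no further group. C6 carries one hydrogen and a methyl group. C1 carries one hydrogen and a doubly bonded oxygen.

Which bonds change? C3-C1 breaks, and C1-C6 forms. C3-N8 rises to a double bond, and C6-N8 drops to a single bond.

What is new in the product? The product is a ketenimine, with C3 doubly bonded to the methylene end and to N8, and with C6 bearing the formyl group, a hydrogen and the methyl group.

The two barriers told here count from the minimum at the reactant end of the path; in this class one molecule passes through the saddle point; all at B3LYP-D3(BJ)/def2-SVP in the gas phase, the geometries and harmonic frequencies too. The zero-point energy is the vibrational energy left at absolute zero; the saddle point's share less the starting point's is added to the electronic barrier. A correction of -2.5 kcal/mol leads from this step's barrier of 77.1 kcal/mol in electronic energy to 74.6 kcal/mol with zero-point energy.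

Over 139 counted steps of the class: a median correction of -2.6 kcal/mol, -3.7 kcal/mol to -1.7 kcal/mol for four in five; this step's correction lies inside that range. With 2.6 kcal/mol taken off, the electronic barrier met the barrier with zero-point energy within 1.1 kcal/mol in at least four of five counted steps; the same serves for a further step of the class. Here: 74.5 kcal/mol with the median correction, 74.6 kcal/mol by the calculation: 0.1 kcal/mol apart, inside the margin.

How often such an estimate holds was counted on some computed cases of the class; for further cases it may hold less often.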